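Start with what the drawings alone show. The first partner, `CC(=O)[C:3]#[N+:1][O-:9]`, is a chain of three reacting atoms: C3, then N1, then O9. C3 carries an acetyl group, N1 bears the formal positive charge and O9 the formal negative one. The second partner, `CS(=O)(=O)/[CH:7]=[CH:8]/C`, is an alkene with two unlike ends. C7 carries the methylsulfonyl group, C8 carries a methyl group, and the two substituents are drawn trans across the double bond.

The product, `CC(=O)[C:3]1=[N:1][O:9][C@@H:8](C)[C@@H:7]1S(C)(=O)=O`, contains a ring of five atoms. Reading its labels tells which ends have met. C3-C7 forms, which places the acetyl-bearing carbon next to the sulfonyl-bearing carbon. O9-C8 forms, which places the oxygen on the methyl-bearing carbon. Inside the old skeletons, C3-N1 drops to a double bond and C7-C8 drops to a single bond. In the product neither N1 nor O9 carries a formal charge any more.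

That is all the drawings settle, and a sceptic has to list what they leave open. How high is the climb? Where on the way from reactants to ring does the top lie? How long are the two new bonds there, and what do they look like near the product end? Does the change happen in a single sweep or with a pause?

None of this can be asked without fixed conventions. For the energies, barriers are counted from the complex of the two partners; unless something else is named they are given in electronic energy, in the gas phase, at B3LYP-D3(BJ)/def2-SVP. For the electronic bookkeeping, the charges are IAO charges and the bond orders are of Wiberg's kind, in the IAO basis.

The question of a pause comes up at once, and the computed profile settles it: the path has a single stage. The five reacting atoms form one ring at the saddle point, and the things to look at there are the two gaps that are closing, from C3 to C7 and from O9 to C8. Following the path from the reactant side, at 32% of the stretch of the path in which the bonds change the electronic energy at B3LYP-D3(BJ)/def2-SVP in the gas phase is 15.6 kcal/mol above the complex of the two partners, with C3-C7 at 2.14 Å (bond order 0.30), O9-C8 at 2.40 Å (0.21). This is the top of the profile, and judged by how far the bond changes have come, the transition state is early.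

How much trust does that height deserve? The geometry's own method yields a 15.6 kcal/mol barrier in electronic energy above the complex of the two partners at B3LYP-D3(BJ)/def2-SVP in the gas phase. A single-point energy on the same structure returns a 17.6 kcal/mol barrier in electronic energy above the complex of the two partners at ωB97M-V/def2-TZVP//B3LYP-D3(BJ)/def2-SVP in the gas phase.

What remains to be known is how each new bond proceeds beyond the saddle point. A useful marker is the midpoint of each bond's own change. For the carbon-carbon contact, C3-C7 is half changed at 44% of the stretch of the path in which the bonds change. For the oxygen-carbon contact, O9-C8 is half changed at 55% of that stretch.

The final thing to inspect is the ring close to the product end, again through the same two distances and their bond orders, and through the energy relative to the starting complex. There, at 98% of the stretch of the path in which the bonds change the electronic energy at B3LYP-D3(BJ)/def2-SVP in the gas phase is 26.6 kcal/mol below the complex of the two partners, with C3-C7 at 1.53 Å (bond order 0.97), O9-C8 at 1.64 Å (0.81).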